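`C/[N+:5]([CH2-:6])=[CH:1]/C#N.COC[CH:9]=[CH2:3]`

Bonds to make here: C1-C9 and C6-C3, both between carbons, in `C/[N+:5]([CH2-:6])=[CH:1]/C#N.COC[CH:9]=[CH2:3]>>COC[C@@H:9]1[C@@H:1](C#N)[N:5](C)[CH2:6][CH2:3]1`. As drawn, from left to right, this step is a 1,3-dipolar cycloaddition of an azomethine ylide to an alkene.

The ylide is `C/[N+:5]([CH2-:6])=[CH:1]/C#N`, a chain of three atoms, C1, N5 and C6, with N5 in the middle. N5 is drawn with the formal positive charge and bears a methyl group. C6 is a methylene end with the formal negative charge. C1 is joined to N5 by the drawn double bond, and it bears one hydrogen and the cyano group.

The alkene is `COC[CH:9]=[CH2:3]`, an open chain with its double bond between C9 and C3. C3 is the terminal carbon and bears two hydrogens. C9 bears one hydrogen and the methoxymethyl group, a methylene joined through oxygen to a methyl group.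

Now the pairing of the ends. C1, the end of the ylide with the cyano group, bonds to C9, the alkene carbon with the methoxymethyl group. C6, the methylene end of the ylide, bonds to C3, the terminal carbon of the alkene. Nothing in the drawing breaks outright, while C9-C3 and C1-N5 each drop to a single bond. The saddle point of this step has the endo shape.

The product, `COC[C@@H:9]1[C@@H:1](C#N)[N:5](C)[CH2:6][CH2:3]1`, has one new ring, a pyrrolidine of five atoms: C1, C9, C3, C6 and N5. N5 is a neutral ring nitrogen with its methyl group and carries no formal charge. C1 bears the cyano group and C9 the methoxymethyl group, and the two are adjacent stereocentres of the ring.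

Counted from the complex of the two partners: electronic energies, gas phase, geometries from B3LYP-D3(BJ)/def2-SVP throughout. The barriers here count from the complex to which the two molecules first bind: at B3LYP-D3(BJ)/def2-SVP it lies 9.6 kcal/mol below them, and from them the barrier would read -3.3 kcal/mol, a negative number. Keep basis-set superposition in mind: with a double-zeta basis, partners that sit close use each other's basis functions, so the complex and the saddle point both come out a few kcal/mol too low relative to the separated molecules. At B3LYP-D3(BJ)/def2-SVP this step's barrier is 6.3 kcal/mol, at ωB97M-V/def2-TZVP 8.3 kcal/mol: a move by +2.0 kcal/mol. In its class, 308 steps computed alike, the same change comes to +1.5 kcal/mol in the median and to between +0.4 kcal/mol and +2.5 kcal/mol in eight of ten: this step lies inside that span. A next step of this class computed alike: its barrier at B3LYP-D3(BJ)/def2-SVP plus the class's median, give or take 1.1 kcal/mol, is what to expect at ωB97M-V/def2-TZVP: it held in eight of ten or more of these steps. This step's own sum, 7.8 kcal/mol, misses its barrier at ωB97M-V/def2-TZVP by 0.5 kcal/mol: within the allowance; with nothing added the two barriers lie 2.0 kcal/mol apart; this step is one of the 308 steps counted.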